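`Cl[C:9]([CH:3]=[C:7]=[O:10])=[O:6].C[C:2](CC(F)F)=[O:5]>>C[C@:2]1(CC(F)F)[O:6][C:9](Cl)=[CH:3][C:7](=[O:10])[O:5]1`

`Cl[C:9]([CH:3]=[C:7]=[O:10])=[O:6].C[C:2](CCC#N)=[O:5]>>C[C@:2]1(CCC#N)[O:6][C:9](Cl)=[CH:3][C:7](=[O:10])[O:5]1`

One class holds both reactions shown: taken from left to right as drawn, either one is a [4+2] cycloaddition of an alpha-oxoketene with a carbonyl compound to a 1,3-dioxin-4-one.

The difluoromethyl member carries a difluoromethyl group where the cyanomethyl member carries a cyanomethyl group. The left-hand side of each reaction holds two molecules. One of them, the alpha-oxoketene, is common to both members: C3 is doubly bound to C7, C7 is doubly bound to O10, and C3 also bears C9, which carries chlorine and is doubly bound to O6. The other is a methyl ketone whose carbonyl carbon C2 is doubly bound to O5. The right-hand side holds one molecule, a six-membered ring of C2, O6, C9, C3, C7 and O5. Two bonds form: O6-C2 and C7-O5. C2-O5, O6-C9 and C3-C7 each drop to a single bond, and C9-C3 rises to a double bond. The changed group sits further off from these bonds, on neither C2 nor any other ring atom. On the left-hand side it is attached to the methylene carbon bonded to the carbonyl carbon C2. On the right-hand side that methylene carbon is bonded to C2 as a ring atom between O5 and O6, and it links the group to the ring.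

The structures of reactants and products were optimised once, at B3LYP-D3(BJ)/def2-SVP, and their harmonic frequencies come from that level too; a reaction energy is, for both members, the difference between the separate, relaxed molecules of the two sides, left-hand side subtracted from right-hand side; which member has the lower, that is the more negative, reaction energy is said only for differences above 1.0 kcal/mol; what is compared throughout is the reaction energy at B3LYP-D3(BJ)/def2-SVP in the gas phase; in the free energies the temperature is 298.15 K and each molecule is an ideal gas at 1 atm; both reactions join two molecules into one; the entropy lost with the free motion of two molecules enters only the free energy, with a plus sign.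

For the reaction energy in electronic energy the calculation returns -19.4 kcal/mol for the difluoromethyl member and -18.8 kcal/mol for the cyanomethyl member: a difference of 0.6 kcal/mol, too close to call.

Taken in free energy, the reaction energy is 0.3 kcal/mol in the difluoromethyl member's case and 1.5 kcal/mol in the cyanomethyl member's; the two differ by 1.2 kcal/mol, with the difluoromethyl member the lower.

Subtracting the difluoromethyl member's reaction energy from the cyanomethyl member's gives the energy of a formal exchange: the cyanomethyl member's reaction forwards, the difluoromethyl member's backwards.

On going from electronic energy to free energy the reaction energy of the difluoromethyl member shifts by +19.7 kcal/mol, the one of the cyanomethyl member by +20.3 kcal/mol; with its sign, the difference is +0.6 kcal/mol before and +1.2 kcal/mol after the change, 0.6 kcal/mol apart.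

For this class the count runs over 824 pairs, which draw on 468 reactions: the median sizes are 19.7 kcal/mol for the shift of a reaction energy and 0.4 kcal/mol for the change of a difference; in eight pairs out of ten the change stays at 0.8 kcal/mol or less; ranking is possible in electronic energy for 551 pairs: in free energy the ranking comes out the same in 498, opposite in 3, too close to call in 50; the pairs counted for the class include this pair.

For one more pair from the class, estimate the difference in free energy by the one in electronic energy; eight times out of ten the two lie within 0.8 kcal/mol; the lower member stays the lower in 498 of 551 pairs that can be ranked; single reaction energies are shifted at least twice as much, 19.7 kcal/mol against 0.4 kcal/mol in the median; the counts compare one setting with the other and give no verdict on the harmonic treatment.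

For this pair the rule is off by 0.6 kcal/mol, a miss within the 0.8 kcal/mol that covers eight pairs in ten; in electronic energy no lower member can be named, while in free energy the difluoromethyl member lies lower.

How often such an estimate holds was counted on some computed cases of the class; for further cases it may hold less often.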